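How far does the barrier of this step differ from one level of theory to another?

Start with the structures: `CN(C)[C:2](=[CH2:3])[CH2:4][S@@+:5](C)[CH2-:9]>>CN(C)[C:2]([CH2:3][CH2:9][S:5]C)=[CH2:4]`. C2 carries the dimethylamino group and stands between two carbons, joined to C3 by a double bond and to C4 by a single bond. C4 is a methylene joined to S5, which carries a methyl group and a formal positive charge. S5 also holds C9, a methylene end with a formal negative charge. As drawn, from left to right, this step is a [2,3]-sigmatropic rearrangement of an allylic sulfonium or ammonium ylide. Setting the two sides against each other, C3-C9 forms and C4-S5 breaks, while C3-C2 drops to a single bond and C2-C4 rises to a double bond. In the product the sulfur is neutral and sits between C9 and its methyl group, and the dimethylamino group is still on C2.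

The saddle point, where the reacting atoms form a ring of five atoms, and the minima on both sides were optimised at B3LYP-D3(BJ)/def2-SVP. Every other level here is a single point on those geometries. That leaves two questions. What does each change of level do to the barrier? And how high is the barrier at each level?

What follows is electronic energy at B3LYP-D3(BJ)/def2-SVP in the gas phase wherever nothing else is named, with each barrier counted from the reactant at its lowest located minimum.

Of the four other levels, begin with the pair whose name opens like that of the geometry's own level: in electronic energy in the gas phase, the change from B3LYP-D3(BJ)/def2-SVP to B3LYP/6-31G(d)//B3LYP-D3(BJ)/def2-SVP moves the barrier, counted from the reactant at its lowest located minimum, by 1.0 kcal/mol, which counts as about the same. For the second of this pair, in electronic energy in the gas phase, the change from B3LYP-D3(BJ)/def2-SVP to B3LYP-D3(BJ)/def2-TZVP//B3LYP-D3(BJ)/def2-SVP raises the barrier, counted from the reactant at its lowest located minimum, by 1.8 kcal/mol.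

The remaining pair shares another functional, taken here one basis set after the other. In electronic energy in the gas phase, the change from B3LYP-D3(BJ)/def2-SVP to M06-2X/6-31G(d)//B3LYP-D3(BJ)/def2-SVP raises the barrier, counted from the reactant at its lowest located minimum, by 2.8 kcal/mol. With the second basis set, in electronic energy in the gas phase, the change from B3LYP-D3(BJ)/def2-SVP to M06-2X/6-311+G(d,p)//B3LYP-D3(BJ)/def2-SVP raises the barrier, counted from the reactant at its lowest located minimum, by 2.7 kcal/mol.

Now the barriers themselves, in the same order. The geometry's own level has a barrier in electronic energy above the reactant at its lowest located minimum at B3LYP-D3(BJ)/def2-SVP in the gas phase that comes to 1.6 kcal/mol. The first single point shows a barrier in electronic energy above the reactant at its lowest located minimum at B3LYP/6-31G(d)//B3LYP-D3(BJ)/def2-SVP in the gas phase that comes to 2.6 kcal/mol. Beside it stands a barrier in electronic energy above the reactant at its lowest located minimum at B3LYP-D3(BJ)/def2-TZVP//B3LYP-D3(BJ)/def2-SVP in the gas phase that comes to 3.4 kcal/mol. The other functional opens with a barrier in electronic energy above the reactant at its lowest located minimum at M06-2X/6-31G(d)//B3LYP-D3(BJ)/def2-SVP in the gas phase that comes to 4.4 kcal/mol. Its second basis set gives a barrier in electronic energy above the reactant at its lowest located minimum at M06-2X/6-311+G(d,p)//B3LYP-D3(BJ)/def2-SVP in the gas phase that comes to 4.3 kcal/mol.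

What about the two ends of the step? The geometry's own level has a -56.2 kcal/mol reaction energy in electronic energy between the separate, relaxed molecules of the two sides at B3LYP-D3(BJ)/def2-SVP in the gas phase. The single points, in the same order, begin with a -59.5 kcal/mol reaction energy in electronic energy between the separate, relaxed molecules of the two sides at B3LYP/6-31G(d)//B3LYP-D3(BJ)/def2-SVP in the gas phase. Next comes a -50.4 kcal/mol reaction energy in electronic energy between the separate, relaxed molecules of the two sides at B3LYP-D3(BJ)/def2-TZVP//B3LYP-D3(BJ)/def2-SVP in the gas phase. The other functional brings a -63.3 kcal/mol reaction energy in electronic energy between the separate, relaxed molecules of the two sides at M06-2X/6-31G(d)//B3LYP-D3(BJ)/def2-SVP in the gas phase. The last single point gives a -59.8 kcal/mol reaction energy in electronic energy between the separate, relaxed molecules of the two sides at M06-2X/6-311+G(d,p)//B3LYP-D3(BJ)/def2-SVP in the gas phase.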